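Bonds at stake in `C1CC1[N+:9](=[CH2:1])[O-:7].CN(C)C(=O)[C:5]#[CH:2]>>CN(C)C(=O)[C:5]1=[CH:2][O:7][N:9](C2CC2)[CH2:1]1`: C1-C5 and O7-C2 form, C1-N9 drops to a single bond, and C5-C2 goes from triple to double. The step drawn here, read from left to right, is a 1,3-dipolar cycloaddition of a nitrone to an alkyne. Now what's at each reacting atom. In the nitrone, C1 is a methylene end, with two hydrogens and its double bond to N9. N9 carries the formal positive charge and a cyclopropyl group. O7, bonded to N9, carries the formal negative charge. The alkyne is terminal: C2 has one hydrogen, and C5 has the carbonyl carbon of a dimethylamide group. Note the pairing of ends as drawn: the methylene end goes to the amide-bearing alkyne carbon, and the oxygen goes to the hydrogen-bearing one. At the saddle point the reacting atoms form a ring of five atoms. The product has no formal charges. In its five-membered ring, O7 lies between C2 and N9, and C1 lies between N9 and C5. N9 there has three single bonds, and each former alkyne carbon has three neighbours. A barrier is counted from the separated molecules; the level is B3LYP-D3(BJ)/def2-SVP throughout, and the kind of energy is electronic; every structure stays as optimised in the gas phase; a solvent model changes the energy alone. For this step the calculation gives a barrier of 5.2 kcal/mol in the gas phase and of 9.0 kcal/mol in a conductor-like polarizable continuum model of acetonitrile; that makes a shift of +3.8 kcal/mol. With 473 steps of this class counted, a median shift of +3.8 kcal/mol is found, and a span of +2.3 kcal/mol to +5.1 kcal/mol for eight of ten; this step, itself counted, lies within that span. With a further step of the class in view, the estimate of the barrier in the conductor-like model of acetonitrile is the value in the gas phase plus 3.8 kcal/mol; that estimate has a margin of 1.5 kcal/mol (so far does the span reach from its median); what the margin covers is the shift's spread among the counted steps, not a model's error. Put to this step, the rule gives 5.2 kcal/mol plus 3.8 kcal/mol, or 9.0 kcal/mol: to the tenth the barrier computed in the conductor-like model of acetonitrile; with nothing added the gap would be 3.8 kcal/mol.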